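Question: for the rearrangement `C[C@H:4]([O:2]O)[C:5](O)=[O:1]>>C[C@H:4]1[O:1][C@@:5]1(O)[O:2]O`, how high is the barrier, and how does that number differ from one level of theory to another when the geometries are kept?

Answer. Start from the structures as drawn. In the reactant `C[C@H:4]([O:2]O)[C:5](O)=[O:1]`, C4 is a stereocentre that carries a methyl group, a hydrogen, the hydroperoxy group through O2, and the carboxylic acid carbon C5. C5 bears a hydroxyl group and the carbonyl oxygen O1. So the two reacting carbons are direct neighbours, and each of them holds one of the two reacting oxygens.

In the product `C[C@H:4]1[O:1][C@@:5]1(O)[O:2]O`, the oxygens have changed places in their attachment. O2, still bonded to its hydroxyl oxygen, now sits on C5, and O1 bridges C4 and C5. The product therefore contains a three-membered ring made of C4, O1 and C5, with the methyl group on C4 and both the hydroxyl and the hydroperoxy group on C5.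

The bond changes can be read off from this. C4-O2 breaks. C5-O2 forms. C4-O1 forms. C5-O1 drops to a single bond, drawn double in the acid and single in the product ring. At the saddle point the reacting atoms C4, O2, C5 and O1 form a ring of four atoms.

Two questions are open. How high is the saddle point above the acid? What do the remaining levels give for the same stationary points?

A convention comes before any energy: what follows is electronic energy at B3LYP-D3(BJ)/def2-SVP in the gas phase wherever nothing else is named, with each barrier counted from the minimum at the reactant end of the path. The saddle point and the minima on both sides of it were optimised at that level, and every other level is a single point on those structures. For the climb at the geometry's own level the calculation finds a 78.3 kcal/mol barrier in electronic energy above the minimum at the reactant end of the path at B3LYP-D3(BJ)/def2-SVP in the gas phase. The product end of the path lies at a reaction energy in electronic energy between the minima at the two ends of the path at B3LYP-D3(BJ)/def2-SVP in the gas phase that comes to 35.3 kcal/mol.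

Take next the level whose name lacks only the dispersion term. Here the result is a 78.2 kcal/mol barrier in electronic energy above the minimum at the reactant end of the path at B3LYP/def2-SVP//B3LYP-D3(BJ)/def2-SVP in the gas phase. As for the shift, set against B3LYP-D3(BJ)/def2-SVP, B3LYP/def2-SVP//B3LYP-D3(BJ)/def2-SVP moves the barrier, counted from the minimum at the reactant end of the path, by 0.1 kcal/mol, which counts as about the same, both in electronic energy in the gas phase. The two ends of the path are separated here by a reaction energy in electronic energy between the minima at the two ends of the path at B3LYP/def2-SVP//B3LYP-D3(BJ)/def2-SVP in the gas phase that comes to 34.7 kcal/mol.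

Then come the two levels with the other basis set. The first of them yields an 88.1 kcal/mol barrier in electronic energy above the minimum at the reactant end of the path at M06-2X/def2-TZVP//B3LYP-D3(BJ)/def2-SVP in the gas phase. In comparison, set against B3LYP-D3(BJ)/def2-SVP, M06-2X/def2-TZVP//B3LYP-D3(BJ)/def2-SVP raises the barrier, counted from the minimum at the reactant end of the path, by 9.8 kcal/mol, both in electronic energy in the gas phase. With it goes a reaction energy in electronic energy between the minima at the two ends of the path at M06-2X/def2-TZVP//B3LYP-D3(BJ)/def2-SVP in the gas phase that comes to 31.0 kcal/mol.

The last level returns an 84.2 kcal/mol barrier in electronic energy above the minimum at the reactant end of the path at ωB97M-V/def2-TZVP//B3LYP-D3(BJ)/def2-SVP in the gas phase. Its companion number is a reaction energy in electronic energy between the minima at the two ends of the path at ωB97M-V/def2-TZVP//B3LYP-D3(BJ)/def2-SVP in the gas phase that comes to 32.7 kcal/mol. For the shift, set against B3LYP-D3(BJ)/def2-SVP, ωB97M-V/def2-TZVP//B3LYP-D3(BJ)/def2-SVP raises the barrier, counted from the minimum at the reactant end of the path, by 5.8 kcal/mol, both in electronic energy in the gas phase.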